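How do I work through this step from the drawing alone?

Start with the structures themselves: `COC/[CH:7]=[CH:2]/[CH2:9][O:3][C:6](SC)=[S:8]>>COC[C@H:7]([CH:2]=[CH2:9])[S:8][C:6](SC)=[O:3]`. On the left, C9 is a methylene carbon joined to O3 and to C2, and C2 is double-bonded to C7. C7 carries a methoxymethyl group. O3 leads on to C6, and C6 carries a methylthio group and the double-bonded sulfur S8. On the right, C7 holds S8, the methoxymethyl group and a vinyl group made of C2 and C9, while C6 keeps its methylthio group and is double-bonded to O3.

The step drawn here, read from left to right, is a [3,3] rearrangement of an O-allylic thiono compound to the S-allylic thiolo compound, drawn as one step.

Now compare the two sides atom by atom. S8-C7 forms and O3-C9 breaks. In the drawing, C6-O3 rises to a double bond, S8-C6 drops to a single bond, C9-C2 rises to a double bond and C2-C7 drops to a single bond. That leaves some open questions. Do all these changes belong to a single stretch of the path, or does it pass through separate stages? And what does the saddle point look like?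

Along the path the bonds change in one stage. At the saddle point, S8, C6, O3, C9, C2 and C7 form a ring of six atoms, and its shape is a boat. How long are the bond being made and the bond being broken there? The optimised structure has S8-C7 at 2.64 Å and O3-C9 at 2.01 Å at the transition state. The two ends of the path have O3-C9 measuring 1.45 Å at the reactant end of the path and S8-C7 measuring 1.86 Å at the product end of the path.

Charges are IAO charges and bond orders are Wiberg bond orders in the IAO basis, at B3LYP-D3(BJ)/def2-SVP. How far has each of the two bonds come by then? The saddle point carries S8-C7 with a bond order of 0.28 at the transition state and O3-C9 with a bond order of 0.33. S8-C7 has covered 30% of the way to its product bond order, and O3-C9 has covered 63% of the way to its product bond order. As for the sequence, along the path S8-C7 lags behind O3-C9. What happens to the charge on O3 as it parts from C9? The calculation sets O3 with a charge of -0.30 e at the reactant end of the path beside O3 with a charge of -0.39 e at the transition state. And where does this point lie between reactant and product? The saddle point is central.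

Only now do we turn to energies. Energies are given in electronic energy at ωB97M-V/def2-TZVP//B3LYP-D3(BJ)/def2-SVP in the gas phase and a barrier is counted from the minimum at the reactant end of the path, unless something else is named. How high is the climb to that saddle point? The step has a 29.0 kcal/mol barrier at ωB97M-V/def2-TZVP//B3LYP-D3(BJ)/def2-SVP in the gas phase, in electronic energy, above the minimum at the reactant end of the path. And where does it end? The path closes with a reaction energy of -9.0 kcal/mol at ωB97M-V/def2-TZVP//B3LYP-D3(BJ)/def2-SVP in the gas phase, in electronic energy, between the minima at the two ends of the path.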